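`O=C/[CH:5]=[CH:1]\[CH2:8][O:3][C:4](C(F)(F)F)=[NH:9]`

A: Start with the ring of six atoms at the saddle point: N9, C4, O3, C8, C1 and C5, in that order around it. At the saddle point these six atoms lie as a chair.

B: Give me the step as drawn.

A: The step runs `O=C/[CH:5]=[CH:1]\[CH2:8][O:3][C:4](C(F)(F)F)=[NH:9]>>O=C[C@@H:5]([NH:9][C:4](C(F)(F)F)=[O:3])[CH:1]=[CH2:8]`.

B: What is bonded to what on the left?

A: C4 carries the trifluoromethyl group, a double bond to N9 and a single bond to O3. O3 is joined to C8, C8 to C1, and C1 has a double bond to C5, which carries the aldehyde group.

B: And what changes on the way to the right?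

A: N9-C5 forms and O3-C8 breaks. C4-O3 rises to a double bond and N9-C4 drops to a single bond. C8-C1 rises to a double bond and C1-C5 drops to a single bond.

A: As drawn, from left to right, this step is a [3,3]-sigmatropic rearrangement of an allylic imidate to an amide (the Overman type).

B: Where does the geometry come from?

A: The saddle point and the minima on both sides were optimised at B3LYP-D3(BJ)/def2-SVP. Every other level is a single point on those geometries.

B: Then two things are open. How far does each level differ from the geometry's own, and how high is the barrier at each?

A: The shifts come first. Unless the sentence names something else, read every energy as electronic energy at B3LYP-D3(BJ)/def2-SVP in the gas phase and every barrier as measured from the reactant at its lowest located minimum.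

B: Take them one functional after another, one basis set after another.

A: Going from B3LYP-D3(BJ)/def2-SVP to B3LYP-D3(BJ)/6-31G(d)//B3LYP-D3(BJ)/def2-SVP, in electronic energy in the gas phase, lowers the barrier, counted from the reactant at its lowest located minimum, by 1.5 kcal/mol.

B: The next level?

A: Going from B3LYP-D3(BJ)/def2-SVP to PBE0-D3(BJ)/def2-SVP//B3LYP-D3(BJ)/def2-SVP, in electronic energy in the gas phase, raises the barrier, counted from the reactant at its lowest located minimum, by 4.0 kcal/mol.

B: And the one after that?

A: Going from B3LYP-D3(BJ)/def2-SVP to PBE0-D3(BJ)/def2-TZVP//B3LYP-D3(BJ)/def2-SVP, in electronic energy in the gas phase, raises the barrier, counted from the reactant at its lowest located minimum, by 3.7 kcal/mol.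

B: The last one?

A: Going from B3LYP-D3(BJ)/def2-SVP to ωB97X-D/def2-TZVP//B3LYP-D3(BJ)/def2-SVP, in electronic energy in the gas phase, raises the barrier, counted from the reactant at its lowest located minimum, by 7.0 kcal/mol.

B: Now the barriers themselves, in the same order.

A: In the calculation, keeping the structures of the saddle point and of the minima on both sides as B3LYP-D3(BJ)/def2-SVP gave them, the barrier in electronic energy above the reactant at its lowest located minimum in the gas phase is 36.0 kcal/mol at B3LYP-D3(BJ)/def2-SVP, 34.5 kcal/mol at B3LYP-D3(BJ)/6-31G(d), 40.0 kcal/mol at PBE0-D3(BJ)/def2-SVP, 39.7 kcal/mol at PBE0-D3(BJ)/def2-TZVP and 43.0 kcal/mol at ωB97X-D/def2-TZVP.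

B: What about the reaction energies, product against reactant?

A: The calculation has a -15.9 kcal/mol reaction energy at B3LYP-D3(BJ)/def2-SVP in the gas phase, in electronic energy, between the reactant and the product, each at its lowest located minimum, and next comes a -14.2 kcal/mol reaction energy at B3LYP-D3(BJ)/6-31G(d)//B3LYP-D3(BJ)/def2-SVP in the gas phase, in electronic energy, between the reactant and the product, each at its lowest located minimum.

B: And the remaining levels?

A: Here stand a -17.2 kcal/mol reaction energy at PBE0-D3(BJ)/def2-SVP//B3LYP-D3(BJ)/def2-SVP in the gas phase, in electronic energy, between the reactant and the product, each at its lowest located minimum and a -15.8 kcal/mol reaction energy at PBE0-D3(BJ)/def2-TZVP//B3LYP-D3(BJ)/def2-SVP in the gas phase, in electronic energy, between the reactant and the product, each at its lowest located minimum. The list closes with a -16.3 kcal/mol reaction energy at ωB97X-D/def2-TZVP//B3LYP-D3(BJ)/def2-SVP in the gas phase, in electronic energy, between the reactant and the product, each at its lowest located minimum.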